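`C[N+:1](C)([C@@H:2](C1CCC1)[CH:3]=[CH2:7])[O-:9]>>C[N:1](C)[O:9][CH2:7]/[CH:3]=[CH:2]/C1CCC1`

`COC(OC)[C@H:2]([CH:3]=[CH2:7])[N+:1](C)(C)[O-:9]>>COC(OC)/[CH:2]=[CH:3]/[CH2:7][O:9][N:1](C)C`

The pair shown is made of two reactions of a single class: each time, from left to right as drawn, a [2,3]-Meisenheimer rearrangement of an allylic amine oxide.

The one change between the two structures is the group on C2. The cyclobutyl member carries a ring of four carbons there, the dimethoxymethyl member a carbon with two methoxy groups on it. On the left-hand side of each reaction stands the amine oxide: N1 has a positive charge and carries two methyl groups, O9 with a negative charge, and C2. C2 carries the changed group and C3, and C3 is double-bonded to the end carbon C7. On the right-hand side both charges are gone, and one open chain runs from N1 through O9, C7 and C3 to C2. In both reactions C7-O9 forms and C2-N1 breaks. C3-C2 rises to a double bond, and C7-C3 drops to a single bond. The changed group sits directly on C2, an atom whose bonds change, on each side of the reaction. On the left-hand side it shares C2 with N1. On the right-hand side C2 is one end of the double bond, with C3 and C7 between it and O9.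

The four numbers rest on the structures optimised at B3LYP-D3(BJ)/def2-SVP; either member's reaction energy is a difference between the reactant and the product, each at its lowest located minimum: right-hand side less left-hand side; which member has the lower, that is the more negative, reaction energy is said only for differences above 1.0 kcal/mol; only the level changes; the reaction energies stay electronic and in the gas phase.

The cyclobutyl member's reaction energy at B3LYP-D3(BJ)/def2-SVP amounts to -16.2 kcal/mol, the dimethoxymethyl member's to -14.2 kcal/mol: the cyclobutyl member is lower in reaction energy by 2.0 kcal/mol.

For the reaction energy at ωB97M-V/def2-TZVP the calculation returns -12.4 kcal/mol for the cyclobutyl member and -11.5 kcal/mol for the dimethoxymethyl member, 0.9 kcal/mol from each other: no lower member is named.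

The difference, the dimethoxymethyl member's reaction energy less the cyclobutyl member's, is what a formal exchange would cost or give: the dimethoxymethyl member's reaction forwards together with the cyclobutyl member's backwards.

As the level changes, the cyclobutyl member's reaction energy shifts by +3.8 kcal/mol, the dimethoxymethyl member's by +2.7 kcal/mol; with its sign, the difference is +2.0 kcal/mol before and +0.9 kcal/mol after the change, 1.1 kcal/mol apart.

For this class the count runs over 128 pairs, which draw on 81 reactions: signs aside, the median is 2.7 kcal/mol for a reaction energy's shift and 0.7 kcal/mol for a difference's change, and 1.2 kcal/mol bounds the change in eight pairs out of ten; a lower member is named at B3LYP-D3(BJ)/def2-SVP in 81 pairs; at ωB97M-V/def2-TZVP that member stays lower in 63, gives way in none, and the call is too close in 18; this pair is one of the pairs counted for the class.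

In the case of one more pair from this class, the difference at B3LYP-D3(BJ)/def2-SVP is kept as the estimate at ωB97M-V/def2-TZVP, with 1.2 kcal/mol either way covering eight cases out of ten; the lower member stays the lower in 63 of 81 pairs that can be ranked; for a single reaction energy the median shift is 2.7 kcal/mol: at least twice a difference's 0.7 kcal/mol; the accuracy of either level is not what these counts test.

Held against that rule, this pair's difference changes by 1.1 kcal/mol, within the rule's 1.2 kcal/mol; and a ranking is possible at B3LYP-D3(BJ)/def2-SVP (the cyclobutyl member lower) but not at ωB97M-V/def2-TZVP.

How often such an estimate holds was counted on some computed cases of the class; for further cases it may hold less often.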